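How do I think through this step, `C[C:4]#[N+:7][C-:2](c1c(F)c(F)c(F)c(F)c1F)/[CH:10]=[C:5](/C)[CH3:8]>>C/[CH:4]=[N:7]/[C:2](c1c(F)c(F)c(F)c(F)c1F)=[CH:10]\[C:5](C)=[CH2:8]`?

Begin with the groups around the reacting atoms. C2 carries the pentafluorophenyl ring and is bonded to N7 on one side and to the vinyl carbon C10 on the other. As drawn, C2 bears the formal minus charge and N7 the formal plus charge. C10 is double-bonded to C5, and C5 bears two methyl groups. One of these methyl groups is C8, which holds the hydrogen H8. Beyond N7 stands C4, the nitrile carbon, with a methyl group of its own.

Now compare the two sides of the drawing. H8-C4 forms and H8-C8 breaks. C8-C5 rises to a double bond, C10-C2 rises to a double bond, C5-C10 drops to a single bond, and C4-N7 drops from a triple to a double bond.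

As drawn, from left to right, this step is a [1,6] shift of hydrogen from a methyl group, cis to the dipole on the far carbon of the vinyl group, to the nitrile carbon of a C-vinyl nitrile ylide, giving a 2-azatriene.

That leaves several questions open. What does the hydrogen's passage look like at the saddle point? Where does that point lie between the two ends? How high is the climb, and where does the step end?

Start with the geometry of the moving hydrogen. The optimised structure has 1.41 Å for H8-C4 and 1.32 Å for H8-C8 at the transition state. It also has a single imaginary frequency of 1173i cm-1, and H8-C4 makes up 51% of the stretching of the two forming and breaking bonds in the imaginary mode.

For the next questions we need a scale: the charges are IAO charges and the bond orders are of Wiberg's kind, in the IAO basis, at B3LYP-D3(BJ)/def2-SVP. Which of the two bonds to H8 has come further? Here H8-C4 stands at 44% of its change in bond order at the transition state, and H8-C8 stands at 45% of its change in bond order. Put directly, at the transition state, H8-C8 and H8-C4 are about equally far along.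

What about the carbon chain between them? The saddle point has a bond order of 1.25 for C8-C5 at the transition state, a bond order of 1.27 for C10-C2 and a bond order of 1.52 for C5-C10. N7-C2 is drawn single on both sides, and the calculation assigns it a bond order of 1.34 for N7-C2.

Does the hydrogen carry a charge of its own on the way across? The calculation places H8 with a charge of 0.13 e at the reactant end of the path and H8 with a charge of 0.12 e at the transition state.

Where does the saddle point lie? The saddle point is central, and along the path the bonds change in one stage.

Now we can turn to the energies. Here, unless the sentence names something else, read every energy as electronic energy at ωB97M-V/def2-TZVP on geometries from B3LYP-D3(BJ)/def2-SVP in the gas phase and every barrier as measured from the reactant at its lowest located minimum. How high is the climb? The calculation gives a 15.2 kcal/mol barrier in electronic energy above the reactant at its lowest located minimum at ωB97M-V/def2-TZVP//B3LYP-D3(BJ)/def2-SVP in the gas phase. Where does the step end? The computed profile closes with a reaction energy of -24.5 kcal/mol in electronic energy between the reactant and the product, each at its lowest located minimum at ωB97M-V/def2-TZVP//B3LYP-D3(BJ)/def2-SVP in the gas phase.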